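`CO[C:7]1=[CH:1][CH:4]=[CH:3][C@@H:9]1[SiH3:5]>>CO[C@@:7]1([SiH3:5])[CH:1]=[CH:4][CH:3]=[CH:9]1`

`COc1ccccc1[C:7]1=[CH:1][CH:4]=[CH:3][C@@H:9]1[SiH3:5]>>COc1ccccc1[C@@:7]1([SiH3:5])[CH:1]=[CH:4][CH:3]=[CH:9]1`

The two reactions drawn here belong to one class: read from left to right, each is a [1,5]-sigmatropic shift of a silyl group around a cyclopentadiene ring.

The single change between the two structures is the group on C7: a methoxy group in the methoxy member, a 2-methoxyphenyl group in the 2-methoxyphenyl member. In that larger group, a benzene ring is joined to C7 through one of its carbons, and a methoxy group stands on the ring carbon next to that one. The rest is common to both reactants. Each holds a five-membered carbon ring. Its atoms run C7, C1, C4, C3, C9, with double bonds at C7-C1 and C4-C3. C9 is the saturated ring carbon, carrying one hydrogen and the silyl group through Si5, and C7 is its ring neighbour. In both reactions the Si5-C9 bond breaks and the Si5-C7 bond forms, in the same step. C7-C1 drops to a single bond, and so does C4-C3. C1-C4 rises to a double bond, and so does C9-C3. The varied group sits directly on C7, an atom that gains a bond, and C7 is next to C9, the atom that loses one. Each product is again a cyclopentadiene ring, now with C7 as its saturated carbon, carrying the silyl group and the varied group.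

Both media use one set of geometries, optimised in the gas phase; two barriers that lie 1.0 kcal/mol or less apart count as too close to call; electronic energy and the level B3LYP-D3(BJ)/def2-SVP apply to every barrier here; for either member a barrier is the height above the reactant at its lowest located minimum.

In the gas phase, the methoxy member has a barrier of 20.9 kcal/mol and the 2-methoxyphenyl member one of 13.8 kcal/mol: the 2-methoxyphenyl member has the lower barrier, by 7.1 kcal/mol.

The methoxy member's barrier stands at 20.9 kcal/mol and the 2-methoxyphenyl member's at 13.7 kcal/mol in a conductor-like polarizable continuum model of acetonitrile; the 2-methoxyphenyl member's is the lower by 7.2 kcal/mol.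

The barriers move by 0.0 kcal/mol for the methoxy member and by -0.1 kcal/mol for the 2-methoxyphenyl member between the gas phase and the conductor-like model of acetonitrile; taken as the 2-methoxyphenyl member's barrier less the methoxy member's, the gap is -7.1 kcal/mol in the gas phase and -7.2 kcal/mol in the conductor-like model of acetonitrile, a move of 0.1 kcal/mol.

For the 132 pairs counted in this class, which 107 reactions make up, the sizes of the moves have these medians: 0.1 kcal/mol for a barrier, 0.2 kcal/mol for a gap; for eight of ten gaps the move is 0.5 kcal/mol or less; the order that is called in the gas phase, in 98 pairs, stands in the conductor-like model of acetonitrile in 95, is turned round in none and is too close to call in 3; this pair is among those counted.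

With a further pair of the class in view, the gap in the conductor-like model of acetonitrile is estimated as the gap in the gas phase, plus or minus 0.5 kcal/mol in eight cases of ten; a single barrier moves no further here than a gap: 0.1 kcal/mol in the median against 0.2 kcal/mol; what is counted is what the change of medium does to a pair's gap, not the error of the continuum model.

Worked on this pair: a move of 0.1 kcal/mol, within the allowance of 0.5 kcal/mol; the 2-methoxyphenyl member has the lower barrier in the gas phase and in the conductor-like model of acetonitrile alike: the order holds.

How often such an estimate holds was counted on some computed cases of the class; for further cases it may hold less often.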